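`C[C@@H:1]1[CH:4]=[C:9](C(F)F)[CH2:5][C:7](=O)[O:3]1`

C5-C7 and C1-O3 are the two bonds to break in `C[C@@H:1]1[CH:4]=[C:9](C(F)F)[CH2:5][C:7](=O)[O:3]1>>C/[CH:1]=[CH:4]/[C:9](C(F)F)=[CH2:5].O=[C:7]=[O:3]`. The step drawn here, read from left to right, is a retro-hetero-Diels-Alder loss of carbon dioxide from a 3,6-dihydro-2-pyranone to a diene. Reading the reactant: a six-membered ring of C1, C4, C9, C5, C7 and O3. C1 carries a methyl group and one hydrogen, is drawn as a stereocentre, and is bonded to the ring oxygen O3. C4 has one hydrogen and a double bond to C9, and C9 bears the difluoromethyl group. C5 is a methylene between C9 and C7. C7 is the carbonyl carbon of the ring ester, joined to O3 and to a second oxygen outside the ring. Cutting both bonds opens the ring into two molecules, and no bond forms between atoms that start apart. Atoms C1, C4, C9 and C5 make up the diene: C1-C4 rises to a double bond, drawn trans, C9-C4 drops to a single bond, and C5-C9 rises to a double bond, with C5 as the methylene end. Note for later: C1 is a stereocentre in the reactant and an alkene carbon in the diene. C7 and its two oxygens leave as carbon dioxide, where O3-C7 rises to a double bond. No structure was relaxed in a solvent model: each such model acts on the gas-phase geometries as they are; as its zero a barrier has the reactant at its lowest located minimum; the level is B3LYP-D3(BJ)/def2-SVP throughout, and the kind of energy is electronic. This step's barrier stands at 35.7 kcal/mol in a conductor-like polarizable continuum model of acetonitrile and at 36.1 kcal/mol in the SMD (solvation model based on density) continuum model of acetonitrile: the change of model shifts the barrier by +0.4 kcal/mol. Looking at all 493 counted steps of this class, the median shift of the barrier is +0.7 kcal/mol; eight of ten lie between +0.3 kcal/mol and +1.1 kcal/mol; this step belongs to those counted and lies within that span. With a further step of the class in view, add 0.7 kcal/mol to its barrier in the conductor-like model of acetonitrile to estimate the one in the SMD model of acetonitrile; the margin on that is 0.4 kcal/mol, the span's greatest distance from the median; that margin is on the change of model alone; more than half of the median shift is margin here (0.4 kcal/mol of 0.7 kcal/mol): the direction carries to a further step, the size much less so. On the present step 35.7 kcal/mol plus 0.7 kcal/mol comes out at 36.4 kcal/mol; the calculation in the SMD model of acetonitrile gives 36.1 kcal/mol; the two lie 0.3 kcal/mol apart, inside the margin; with nothing added the gap would be 0.4 kcal/mol.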